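Look first at what sits around the reacting atoms: `c1ccccc1-c1ccc(/C=C/C(N(C[CH:7]=[CH2:4])c2[c:8]c(C(=O)O)ccc2OC)=O)cc1C>>c1ccccc1-c1ccc(/C=C/C(=O)N2C[CH:7][CH2:4][c:8]3c2c(OC)ccc3C(=O)O)cc1C`. What stands next to C8? On one side you have the ring carbon with the carboxylic acid group, on the other the ring carbon with the nitrogen, and the methoxy group stands one ring carbon beyond that. The nitrogen is an amide nitrogen, and it carries the allyl group, whose alkene carbons are C7 and C4. C8 is the radical centre, and C4 is the terminal methylene carbon. Which bonds change? C4-C8 forms, and C4-C7 falls to a single bond. In the product the radical sits on C7. In kind, the step is a closure of a six-membered ring by an aryl radical on an allyl group.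

What would you expect from the structures alone? The forecaster reasoned that an aryl radical would be very reactive, and it expected an early transition state with a long forming bond. The forecaster thought that attack at the unsubstituted end would be easy. The short tether was expected to add cost, since the allyl group would have to fold over the ring to reach C8. The forecaster argued that the amide would sit twisted from the ring beside the methoxy group. Rotation about the aryl-nitrogen bond should then cost a little more. The carboxylic acid should have only a small effect.

How long is the forming bond? The optimised structure has C4-C8 measuring 2.36 Å at the transition state. The forecast of 2.32 Å for C4-C8 was 0.04 Å too short. And the alkene bond? The reactant shows C4-C7 measuring 1.32 Å in the path's first minimum, and the transition state has C4-C7 at 1.34 Å at the saddle. The product has C4-C8 at 1.52 Å at the product end of the path and a C4-C7 distance of 1.49 Å at the path's end.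

How high is the climb? For the energies, gas-phase electronic energy is meant, measured from the reactant-side minimum. The source of coordinates and energies is a neural network potential, OrbMol v2. This step has a barrier of 2.6 kcal/mol. The blind forecast of 7.5 kcal/mol for the barrier was 4.9 kcal/mol too high. And where does the step stand overall? The calculation returns a -37.2 kcal/mol reaction energy, between the path's two minima. The barrier rests on one starting conformer. The potential stands in for ωB97M-V in def2-TZVPD.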